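Which bonds have to be made and broken in `COC(C[C:2]#[CH:5])OC.C[BH:6]C>>COC(C/[CH:2]=[CH:5]/[B:6](C)C)OC`, and what is each molecule on the two sides?

As drawn, from left to right, this step is a hydroboration of an alkyne by a free monomeric borane, boron and hydrogen adding to one side over four centres.

Two bonds have to be made, C5-B6 and C2-H6, and one has to be broken, B6-H6. The left side holds two molecules. The alkyne is a terminal one: C5 stands at the end of the chain and bears a hydrogen of its own, while C2 is the internal carbon of the triple bond and bears none. One methylene along from C2, the chain ends in a carbon with two methoxy groups, a dimethyl acetal. The borane is dimethylborane, with two methyl groups on B6 and with H6 as its one hydrogen. The right side holds a single molecule, an alkenyl dimethylborane. Boron stands on the terminal carbon C5, and the former H6 stands on the internal carbon C2. B6 now has three bonds to carbon and carries no hydrogen. C5-C2 is drawn triple in the alkyne and double in the product. Across that double bond, the drawing places B6 and the methylene on opposite sides.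

The level is B3LYP-D3(BJ)/def2-SVP in the gas phase, for geometries and harmonic frequencies too; the class is one in which two molecules become one; both reaction energies are differences between the separate, relaxed molecules of the two sides, product side less reactant side. For this step the calculation gives a reaction energy of -54.4 kcal/mol in electronic energy and of -49.9 kcal/mol with zero-point energy: its correction is +4.5 kcal/mol. Every vibration keeps some energy even at absolute zero, its zero-point energy; one molecule made from two has more vibrations than the two had together. Leaving the class aside and counting all 22,029 computed steps in which two molecules become one, none larger than 28 non-hydrogen atoms, the corrections have their median at +4.5 kcal/mol; +3.4 kcal/mol to +5.6 kcal/mol holds four in five; so a step of no known class is estimated by its electronic reaction energy plus 4.5 kcal/mol, with 1.1 kcal/mol as the margin. That margin comes from the classes counted, most of them cycloadditions, and holds less often outside them. Counting this class alone, 104 steps give a median correction of +4.4 kcal/mol, four in five between +3.8 kcal/mol and +4.6 kcal/mol; the step told here stands inside that range. The reaction energy with zero-point energy of a further step of this class is estimated by its electronic reaction energy plus 4.4 kcal/mol, the margin being 0.6 kcal/mol, that range's farthest reach from its median; it is the correction's spread that the margin measures: how accurate the reaction energy is at this level is another matter. On this step the rule by the count of molecules gives -49.9 kcal/mol, which is the computed value to the tenth. Worked with the class's median, -54.4 kcal/mol plus 4.4 kcal/mol comes to -50.0 kcal/mol, 0.1 kcal/mol from the computed -49.9 kcal/mol, inside the class's margin of 0.6 kcal/mol; of the two the rule by the count of molecules lands nearer.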